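`[NH2:5][O:1][CH3:3]`

A: Start with the ring of reacting atoms at the saddle point: H5, N5, O1, C3 and H3, five atoms in all. The molecule is `CON`, with labels `[NH2:5][O:1][CH3:3]`.

B: Read me the bonds around that ring.

A: N5 carries H5 and is bonded to O1. O1 is bonded to C3, and C3 carries H3. The two hydrogens stand at the two ends of the chain. N5-H5 breaks, C3-H3 breaks, and H5-H3 forms.

B: What is left behind once the hydrogen molecule `[H][H]` has gone?

A: The three heavy atoms, drawn as `[H]/[N:5]=[O+:1]\[CH2-:3]`: a double bond between N5 and O1, a positive formal charge on O1 and a negative one on C3.

B: Two bonds to hydrogen given up, one bond made, and formal charges in the product. How high is the barrier, and how does the number move when the level is changed?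

A: We need the convention before any energy. Here, barriers are counted from the minimum at the reactant end of the path; unless something else is named they are given in electronic energy, in the gas phase, at B3LYP-D3(BJ)/def2-SVP. The saddle point and the minima on both sides were optimised at that level, and every other level is a single point on those structures.

B: Then the barrier at the geometry's own level.

A: The calculation finds a barrier in electronic energy above the minimum at the reactant end of the path at B3LYP-D3(BJ)/def2-SVP in the gas phase that comes to 74.6 kcal/mol.

B: And the other two levels, one after the other?

A: The next one yields a barrier in electronic energy above the minimum at the reactant end of the path at M06-2X/def2-TZVP//B3LYP-D3(BJ)/def2-SVP in the gas phase that comes to 83.7 kcal/mol. The third comes out with a barrier in electronic energy above the minimum at the reactant end of the path at ωB97M-V/def2-TZVP//B3LYP-D3(BJ)/def2-SVP in the gas phase that comes to 82.3 kcal/mol.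

B: What of the reaction energy, in the same order of levels?

A: For the geometry's own level the computed result is a 68.4 kcal/mol reaction energy in electronic energy between the minima at the two ends of the path at B3LYP-D3(BJ)/def2-SVP in the gas phase. Next stands a 75.7 kcal/mol reaction energy in electronic energy between the minima at the two ends of the path at M06-2X/def2-TZVP//B3LYP-D3(BJ)/def2-SVP in the gas phase. Then there is a 76.0 kcal/mol reaction energy in electronic energy between the minima at the two ends of the path at ωB97M-V/def2-TZVP//B3LYP-D3(BJ)/def2-SVP in the gas phase.

B: Back to the barrier. What are the shifts against the geometry's own level?

A: Set against B3LYP-D3(BJ)/def2-SVP, M06-2X/def2-TZVP//B3LYP-D3(BJ)/def2-SVP raises the barrier, counted from the minimum at the reactant end of the path, by 9.1 kcal/mol, both in electronic energy in the gas phase.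

B: And for the remaining level?

A: Set against B3LYP-D3(BJ)/def2-SVP, ωB97M-V/def2-TZVP//B3LYP-D3(BJ)/def2-SVP raises the barrier, counted from the minimum at the reactant end of the path, by 7.7 kcal/mol, both in electronic energy in the gas phase.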